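As drawn in `O=[N+]([O-])c1ccc([N:7]=[N+:3]=[N-:8])cc1.NC(=O)[CH:1]=[CH2:9]>>NC(=O)[C@@H:1]1[N:8]=[N:3][N:7](c2ccc([N+](=O)[O-])cc2)[CH2:9]1`, each partner brings one reacting atom that bears a substituent, and the other reacting atoms carry none. In the azide, N7 is bonded directly to a benzene ring, and that ring carries a nitro group para to N7. The central nitrogen N3 and the terminal nitrogen N8 carry no further group. Read along the chain, the order is aryl ring, N7, N3, N8. In the alkene, C1 holds one hydrogen and a primary amide group, whose carbonyl carbon is the atom next to C1. C9 is a methylene end with two hydrogens and no substituent. The azide chain is drawn with formal charges, positive on N3 and negative on N8, and the nitro group has its own pair of formal charges, on its nitrogen and on one of its oxygens.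

The step drawn here, read from left to right, is a 1,3-dipolar cycloaddition of an azide to an alkene.

Two bonds form in this step. N7-C9 is a new bond, and it joins the aryl-bearing nitrogen to the methylene end. N8-C1 is a new bond, and it joins the terminal nitrogen to the amide-bearing carbon. No bond breaks as drawn. C9-C1 drops to a single bond, and N7-N3 drops to a single bond. N8-N3 is drawn as a double bond on both sides of the arrow. The formal charges on N3 and N8 are gone in the product, where this chain of three nitrogens and the two alkene carbons make up a five-membered ring. In that ring N7 still bears the aryl group and stands next to the methylene carbon C9. C1 still bears the amide group and is drawn as a stereocentre, with its hydrogen, the carbonyl carbon, N8 and C9 as its four neighbours. The nitro group and the amide group are drawn the same on both sides of the arrow. At the saddle point the reacting atoms N7, N3, N8, C1 and C9 form a ring of five atoms, and in this transition state the amide carbonyl group is s-cis to the reacting C9-C1 double bond.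

At B3LYP-D3(BJ)/def2-SVP in the gas phase: electronic energies, counted from the complex of the two partners; a bond's progress is the share made of its change in Wiberg bond order between the path's two ends. 18.6 kcal/mol up to the saddle point, -23.5 kcal/mol from end to end of the path. The saddle point in numbers: N7-C9 2.11 Å (bond order 0.34) and N8-C1 2.21 Å (bond order 0.32). 34%: so far, on the mean, the two forming bonds have come at the saddle point; over 434 steps of the class, computed alike, the median is 35%, and the middle eight tenths run from 26% to 39%: this step lies inside that span. Halved at the median of their reaction energies, -21.0 kcal/mol, these steps show a median of 34% at the saddle points of the more downhill half and of 37% in the other half: in this class the bonds have come less far at the saddle points of the more downhill steps; this step is of the more downhill half. Its class beside two others computed alike, in the order of their median reaction energies; each gives that median and the median of how far the bonds have come at the saddle points: 273 steps of the kind a 1,3-dipolar cycloaddition of a nitrile imine to an alkene: -56.0 kcal/mol, 23%; this step's own class, 434 steps: -21.0 kcal/mol, 35%; 508 steps of the kind a [1,5]-sigmatropic hydrogen shift: -3.4 kcal/mol, 49%. On a next step of this step's class allow for 9 points to either side of the class's median: eight of ten or more of its steps lie within that; less far the more downhill that next step is.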